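In the reactant `C=[CH:1][N:8](N)C[C:9](O)=[CH2:4]` the nitrogen N8 carries three groups besides its lone pair: an amino group, a vinyl group attached through C1, and a methylene group that links it to C9. C9 bears a hydroxyl group and is drawn with a double bond to the terminal methylene carbon C4. In the product `C=[CH:1][CH2:4][C:9]1(O)C[N:8]1N` the vinyl group sits on C4, and N8, C9 and the linking methylene carbon make up a three-membered ring. Reading one structure against the other, C1-C4 forms, N8-C9 forms, N8-C1 breaks, and C9-C4 drops to a single bond. The reacting atoms C1, C4, C9 and N8 form a ring of four atoms at the transition state.

From the structures alone, the forecaster reasoned that N8 should be a good nucleophile thanks to its lone pair and amino substituent. It reasoned that the closure of nitrogen onto the hydroxyl-bearing carbon would therefore start the process, and that the double bond's electrons would be pushed toward the terminal carbon as this closure developed. The bond from nitrogen to the vinyl carbon was thought to be unactivated, so its cleavage was expected only once the terminal carbon had committed to the vinyl carbon. The forecaster concluded that the path would run in two stages through a single saddle point. The small ring in the product should make the step costly, so the forecaster expected a late transition state. The forecaster argued that the migrating vinyl group would lack any stabilisation as a leaving fragment, and it reasoned that the barrier should exceed ordinary pericyclic values.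

Two conventions are needed to follow the path: what follows is electronic energy at B3LYP-D3(BJ)/def2-SVP in the gas phase wherever nothing else is named, with each barrier counted from the minimum at the reactant end of the path, and bond orders are Wiberg bond orders in the IAO basis. The place to look at the start of the stretch is the gap between the vinyl carbon and the terminal methylene carbon, set against the gap between nitrogen and C9: at 2% of the stretch of the path in which the bonds change the electronic energy at B3LYP-D3(BJ)/def2-SVP in the gas phase is 38.1 kcal/mol above the minimum at the reactant end of the path, with C1-C4 at 2.38 Å (bond order 0.07), N8-C9 at 2.21 Å (0.02), N8-C1 at 1.41 Å (1.06). What to watch next is whether the carbon-carbon contact or the ring closure takes up bond order. On that sequence, along the path N8-C9 lags behind C1-C4. The blind forecast that the ring closure would start the process therefore does not hold. The cleaving bond can be placed against the same carbon-carbon bond: along the path N8-C1 lags behind C1-C4. For the pair of bonds at nitrogen, the blind forecast that N8-C9 would change before N8-C1 along the path stays open: the calculation does not settle it.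

Where along this stretch does the saddle point stand? The computed profile answers that the transition state lies at 52% of the stretch of the path in which the bonds change. The blind forecast that the transition state would be late does not hold: judged by how far the bond changes have come, the transition state is central. At the top the path shows a barrier in electronic energy above the minimum at the reactant end of the path at B3LYP-D3(BJ)/def2-SVP in the gas phase that comes to 82.3 kcal/mol. A single-point energy on the same geometries yields a barrier in electronic energy above the minimum at the reactant end of the path at ωB97M-V/def2-TZVP//B3LYP-D3(BJ)/def2-SVP in the gas phase that comes to 83.5 kcal/mol. As to the height, the blind forecast of 55.0 kcal/mol for the barrier in electronic energy above the minimum at the reactant end of the path at B3LYP-D3(BJ)/def2-SVP in the gas phase lies 27.3 kcal/mol under the calculated value.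

On the product side the things to inspect are the closing contact between nitrogen and the hydroxyl-bearing carbon and the remaining contact between nitrogen and the vinyl carbon: at 75% of the stretch of the path in which the bonds change the electronic energy at B3LYP-D3(BJ)/def2-SVP in the gas phase is 69.8 kcal/mol above the minimum at the reactant end of the path, with C1-C4 at 1.54 Å (bond order 0.98), N8-C9 at 1.67 Å (0.70), N8-C1 at 1.86 Å (0.38). Concerning the overall form of the path, the blind forecast that the path would run in two stages does not hold: the path runs in one stage.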